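`COCc1ccccc1-[c:2]1[n:6][n:7][n:3](C)[n:5]1`

The bonds that have to be made and broken are read from the labelled atoms C2, N3, N5, N6 and N7 in `COCc1ccccc1-[c:2]1[n:6][n:7][n:3](C)[n:5]1>>COCc1ccccc1[C:2]#[N+:5][N-:3]C.[N:6]#[N:7]`. As drawn, from left to right, this step is a loss of dinitrogen from a 2-substituted tetrazole to a nitrile imine. The reactant `COCc1ccccc1-[c:2]1[n:6][n:7][n:3](C)[n:5]1` is a tetrazole, a five-membered ring of one carbon and four nitrogens, drawn with no formal charge. C2 is its one ring carbon, and N6 and N7 are the adjacent pair that links C2 to N3 on one side of the ring. C2-N6 breaks and N3-N7 breaks, and these are the two bonds gone on the product side. No bond on that side joins two atoms that were unbonded in the reactant. Two ring bonds are cut, so the ring falls into two fragments, one of two atoms and one of three. N6 and N7 make up the product `[N:6]#[N:7]`, dinitrogen, with N7-N6 drawn as a triple bond. The other product, `C[N-:3][N+:5]#[C:2]c1ccccc1COC`, is an open chain of C2, N5 and N3, with C2-N5 drawn as a triple bond. That chain bears a formal positive charge on N5 and a formal negative charge on N3, and the two charges of opposite sign leave this product neutral overall. At C2 sits a benzene ring, which carries a methoxymethyl group on the carbon next to its point of attachment. At N3 sits a methyl group. Throughout this class one molecule becomes two; geometries, harmonic frequencies and energies are all computed at B3LYP-D3(BJ)/def2-SVP in the gas phase; both reaction energies are differences between the separate, relaxed molecules of the two sides, product side less reactant side; 298.15 K, every species an ideal gas at 1 atm. For this step the calculation gives a reaction energy of 25.4 kcal/mol in electronic energy and of 9.4 kcal/mol in free energy: its correction is -16.0 kcal/mol. By itself the entropy term is -12.7 kcal/mol: each of the two products has translation and rotation of its own, where the one reactant had a single share; zero-point energy and thermal enthalpy make up the other -3.3 kcal/mol of the correction. Whatever the class, over 8,144 computed steps in which one molecule becomes two, the largest with 24 non-hydrogen atoms, around a median of -15.1 kcal/mol, four in five of the corrections lie from -17.1 kcal/mol to -13.3 kcal/mol; so a step of no known class is estimated by its electronic reaction energy less 15.1 kcal/mol, with 2.0 kcal/mol as the margin. That margin comes from the steps counted, most of which lose a small molecule, and does not hold for every class: many steps that split a molecule take off about 18 kcal/mol. -16.5 kcal/mol is the median correction of 274 counted steps of this one class; four in five of them lie from -17.2 kcal/mol to -15.7 kcal/mol; this step's own correction lies inside that range. For a further step of the class: take 16.5 kcal/mol off its electronic reaction energy to obtain the one in free energy; margin 0.8 kcal/mol, as far as that range reaches from the median; the two margins come from how far the corrections scatter; the error of the level itself is in neither. For this step the coarser estimate is 10.3 kcal/mol, the computed value 9.4 kcal/mol: 0.9 kcal/mol away, inside the coarser rule's margin of 2.0 kcal/mol. With the class's median instead, 25.4 kcal/mol less 16.5 kcal/mol makes 8.9 kcal/mol, 0.5 kcal/mol away from the computed 9.4 kcal/mol, inside the class's margin of 0.8 kcal/mol; of the two the class's rule lands nearer.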